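What do the drawn structures say before any energy is asked for? In `N/[C:5](=C\[O-])[O+]=[CH2:6]` the carbon C5 carries an amino group, a double bond to a carbon that bears a negatively charged oxygen, and a positively charged oxygen. That oxygen is doubly bonded to the methylene carbon C6. The partner is methane, `[CH4:3]`, with the hydrogen H3 on the carbon C3. The product `N[CH:5](C=O)O[CH2:6][CH3:3]` has an ethoxy group, an amino group, an aldehyde group and the former H3 on C5.

Which bonds have to change to get there? C3-H3 breaks. C5-H3 forms, and C6-C3 forms. The oxygen between C5 and C6 stays bonded to both. At the saddle point the reacting atoms form a ring of five atoms.

A methane carbon-hydrogen bond has to be given up. How high is the climb, and from where is it counted? One convention has to be fixed beforehand: barriers are counted from the separated molecules; unless something else is named they are given in electronic energy, in the gas phase, at B3LYP-D3(BJ)/def2-SVP. At the geometry's own level the optimised saddle point stands for a 27.4 kcal/mol barrier in electronic energy above the separated molecules at B3LYP-D3(BJ)/def2-SVP in the gas phase.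

What part of that number belongs to the dispersion term? Leaving the term out, a single point yields a 31.5 kcal/mol barrier in electronic energy above the separated molecules at B3LYP/def2-SVP//B3LYP-D3(BJ)/def2-SVP in the gas phase. Stated as a shift, at B3LYP-D3(BJ)/def2-SVP, in electronic energy, the D3(BJ) dispersion term lowers the barrier, counted from the separated molecules, by 4.1 kcal/mol.

What does the remaining level make of the same step? There the calculation finds a 23.7 kcal/mol barrier in electronic energy above the separated molecules at ωB97M-V/def2-TZVP//B3LYP-D3(BJ)/def2-SVP in the gas phase. How does that stand against the geometry's own level? Going from B3LYP-D3(BJ)/def2-SVP to ωB97M-V/def2-TZVP//B3LYP-D3(BJ)/def2-SVP, in electronic energy in the gas phase, lowers the barrier, counted from the separated molecules, by 3.7 kcal/mol.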